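`CCC[C:3]#[N+:8][N-:10][C:5](C)=[C:6](C)[CH3:1]`

In the reactant a propyl group is attached to C3, and C3 is joined by a triple bond to N8. N8 carries the formal positive charge, and its neighbour N10 carries the formal negative charge. N10 is bonded to C5, which bears a methyl group and a double bond to C6. C6 bears a methyl group of its own and also the methyl carbon C1, and H1 is one of the hydrogens on C1. The chain between the two carbons that matter here runs C1, C6, C5, N10, N8, C3. The step as drawn is `CCC[C:3]#[N+:8][N-:10][C:5](C)=[C:6](C)[CH3:1]>>CCC/[CH:3]=[N:8]/[N:10]=[C:5](/C)[C:6](C)=[CH2:1]`. In the product the former H1 is bonded to C3, which still bears the propyl group, and C1 has become a methylene end on C6. H1-C1 breaks and H1-C3 forms. C1-C6 rises to a double bond, C5-N10 rises to a double bond, and C6-C5 drops to a single bond. N8-C3 is drawn as a triple bond on the left and as a double bond on the right, and the formal charges on N8 and N10 are gone from the drawn product. As drawn, from left to right, this step is a [1,6] shift of hydrogen from a methyl group, cis to the dipole on the far carbon of the vinyl group, to the nitrile carbon of an N-vinyl nitrile imine, giving an azine. This shift is one of two rival steps of this nitrile imine, and this calculation does not show it to beat the other, ring closure to a 4H-pyrazole.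

What follows is electronic energy at B3LYP-D3(BJ)/def2-SVP in the gas phase, with each barrier counted from the minimum at the reactant end of the path, wherever nothing else is named. By bond order is meant the Wiberg bond order in the IAO basis, by charge the IAO charge. How far does H1 stand from C1 and from C3 on the way to the transition state? At 26% of the stretch of the path in which the bonds change, the electronic energy at B3LYP-D3(BJ)/def2-SVP in the gas phase is 13.4 kcal/mol above the minimum at the reactant end of the path, with H1-C3 at 1.74 Å (bond order 0.12), H1-C1 at 1.13 Å (0.82). Where does the transition state lie? The transition state lies at 50% of the stretch of the path in which the bonds change. Which distances separate H1 from C3 and from C1 at that place? At 50% of the stretch of the path in which the bonds change, the electronic energy at B3LYP-D3(BJ)/def2-SVP in the gas phase is 19.1 kcal/mol above the minimum at the reactant end of the path, with H1-C3 at 1.39 Å (bond order 0.42), H1-C1 at 1.34 Å (0.51). How high is the barrier? The calculation gives a 19.1 kcal/mol barrier in electronic energy above the minimum at the reactant end of the path at B3LYP-D3(BJ)/def2-SVP in the gas phase. Beside it stands a 22.2 kcal/mol barrier in electronic energy above the minimum at the reactant end of the path at ωB97M-V/def2-TZVP//B3LYP-D3(BJ)/def2-SVP in the gas phase. Is this transition state early, central or late? Early or late is judged here by the bond orders: on average the two forming and breaking bonds have come 46% of their way at the transition state (early under 40%, late over 60%), which makes it central; the place on the way, in per cent of the stretch, is a second measure. The path runs in one stage.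

On the product side of the transition state, the bonds to look at are again H1-C3 and H1-C1. At 95% of the stretch of the path in which the bonds change, the electronic energy at B3LYP-D3(BJ)/def2-SVP in the gas phase is 3.8 kcal/mol above the minimum at the reactant end of the path, with H1-C3 at 1.10 Å (bond order 0.87), H1-C1 at 2.01 Å (0.04). From the point at 95% of that stretch the energy has 27.7 kcal/mol yet to fall to the minimum at the product end of the path. The step has a -23.9 kcal/mol reaction energy in electronic energy between the minima at the two ends of the path at B3LYP-D3(BJ)/def2-SVP in the gas phase.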